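`C[Si](C)(C)O[C:3](C)(C)[C:6](=O)[N:1]=[N+:8]=[N-:9]>>C[Si](C)(C)O[C:3](C)(C)[N:1]=[C:6]=O.[N:8]#[N:9]`

`C[C:3](C)(Br)[C:6](=O)[N:1]=[N+:8]=[N-:9]>>C[C:3](C)(Br)[N:1]=[C:6]=O.[N:8]#[N:9]`

The pair shown is made of two reactions of a single class: from left to right as drawn, a Curtius rearrangement each time.

The trimethylsiloxy member and the bromo member share one frame: each starts from a single acyl azide, and each ends as an isocyanate plus a molecule of dinitrogen. On the left-hand side, the carbonyl carbon C6 carries the azide chain of N1, N8 and N9 and is bonded to C3, a carbon that also bears two methyl groups. On the right-hand side, N1 stands on C3, C6 is the middle atom of the isocyanate between N1 and its oxygen, and N8 and N9 have become a separate molecule. The new bond is C3-N1. Two bonds are gone: C3-C6 and N1-N8. C6-N1, single on the left, rises to a double bond, and N8-N9 rises to a triple bond. The one group that is changed is the fourth substituent on C3: a trimethylsiloxy group, bonded through its oxygen, in the trimethylsiloxy member, and a bromine atom in the bromo member. On both sides of each reaction this group sits directly on C3, an atom whose bonds change, next to C6 on the left-hand side and next to N1 on the right-hand side.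

Reaction energies are ranked with their signs, the more negative being the lower, and not ranked at 1.0 kcal/mol or less apart; neither the kind of energy nor the level changes: each number is an electronic reaction energy at B3LYP-D3(BJ)/def2-SVP; the same structures, those optimised in the gas phase, are used in both media; one definition serves both members: right-hand side less left-hand side, taken between the separate, relaxed molecules of the two sides. Taken in the gas phase, the reaction energy is -48.6 kcal/mol in the trimethylsiloxy member's case and -46.3 kcal/mol in the bromo member's; the difference comes to 2.3 kcal/mol, and the lower value belongs to the trimethylsiloxy member. In a conductor-like polarizable continuum model of acetonitrile the reaction energy of the trimethylsiloxy member is -48.5 kcal/mol and that of the bromo member -45.6 kcal/mol; the trimethylsiloxy member's reaction energy is the lower of the two, by 2.9 kcal/mol. Subtracting the trimethylsiloxy member's reaction energy from the bromo member's gives the energy of a formal exchange: the bromo member's reaction forwards, the trimethylsiloxy member's backwards. The shifts from the gas phase to the conductor-like model of acetonitrile are +0.1 kcal/mol (the trimethylsiloxy member) and +0.7 kcal/mol (the bromo member); with its sign, the difference is +2.3 kcal/mol before and +2.9 kcal/mol after the change, 0.6 kcal/mol apart. The count for this class covers 297 pairs built from 203 reactions: one reaction energy shifts by 0.6 kcal/mol and a pair's difference by 0.4 kcal/mol (median sizes); in eight pairs out of ten the difference changes by 0.9 kcal/mol at most; a lower member can be named in the gas phase in 148 pairs: in the conductor-like model of acetonitrile the same member is lower in 124, the other in none, and the call is too close in 24; this pair was itself counted. If a further pair from the class is to be judged, the difference in the conductor-like model of acetonitrile can be put equal to the one in the gas phase, a rule that is off by 0.9 kcal/mol or less eight times out of ten; of the 148 ranked pairs the ranking survives in 124; single reaction energies are shifted more, but less than twice as much: 0.6 kcal/mol against 0.4 kcal/mol in the median; the 0.9 kcal/mol reflects how the differences scatter, not how accurate the continuum model is. The rule, applied to this pair, misses by 0.6 kcal/mol, within the 0.9 kcal/mol allowed; and the trimethylsiloxy member keeps the lower reaction energy from the gas phase to the conductor-like model of acetonitrile.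

How often such an estimate holds was counted on some computed cases of the class; for further cases it may hold less often.

The gas-phase reaction energies are better taken from ωB97M-V/def2-TZVP, which on the same geometries gives -58.6 kcal/mol for the trimethylsiloxy member and -55.5 kcal/mol for the bromo member.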